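The benzyl member: `C[C:8](C)=[N+:2](Cc1ccccc1)[BH3-:3]>>C[CH:8](C)[N:2](Cc1ccccc1)[BH2:3]`. The 3-fluorophenyl member: `C[C:8](C)=[N+:2](c1cccc(F)c1)[BH3-:3]>>C[CH:8](C)[N:2](c1cccc(F)c1)[BH2:3]`. As drawn, from left to right, either reaction is a hydride shift from boron to carbon in the Lewis adduct of a borane and an imine.

Single change: the group on N2. The benzyl member has a benzyl group there, with a methylene carbon between N2 and the phenyl ring; the 3-fluorophenyl member has its ring bonded straight to N2, with fluorine meta to the ring carbon that carries N2. The rest of the drawing is shared. Each reactant: N2 bonded to that group, to B3 and to C8, with a formal positive charge on N2 and a formal negative charge on B3. C8 carries two methyl groups and a double bond to N2; B3 carries three hydrogens, H3 among them. In both reactions the H3-C8 bond forms and the B3-H3 bond breaks in the same step, while C8-N2 drops to a single bond. Note the position: N2 has no drawn bond forming or breaking, and the changed group sits on it, next to C8 and B3, the two atoms between which H3 shifts. Products: neutral, with N2 bonded to the varied group, to B3, now holding two hydrogens, and to C8, now the central carbon of an isopropyl group.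

The geometries come from B3LYP-D3(BJ)/def2-SVP for both levels; no lower barrier is named where the two lie within 1.0 kcal/mol; every barrier below is an electronic energy in the gas phase; either member's barrier starts from the reactant at its lowest located minimum. At B3LYP-D3(BJ)/def2-SVP one finds a barrier of 27.2 kcal/mol for the benzyl member and of 25.3 kcal/mol for the 3-fluorophenyl member; between the two lies a gap of 1.9 kcal/mol, the 3-fluorophenyl member being the lower. The benzyl member's barrier stands at 25.5 kcal/mol and the 3-fluorophenyl member's at 25.3 kcal/mol at ωB97M-V/def2-TZVP, a gap of 0.2 kcal/mol: too close to call. Going from B3LYP-D3(BJ)/def2-SVP to ωB97M-V/def2-TZVP, the barrier of the benzyl member moves by -1.7 kcal/mol, that of the 3-fluorophenyl member by 0.0 kcal/mol; the 3-fluorophenyl member's barrier less the benzyl member's makes a gap of -1.9 kcal/mol before the change and of -0.2 kcal/mol after, a move of 1.7 kcal/mol. Taking the counted pairs of the class together, 115 pairs of 80 reactions, a barrier's move has a median size of 0.7 kcal/mol, a gap's move one of 0.8 kcal/mol, and eight of ten gaps move by no more than 1.5 kcal/mol; of the 75 pairs whose gap is called at B3LYP-D3(BJ)/def2-SVP, the order is kept at ωB97M-V/def2-TZVP by 65, turned round by none and too close to call for 10; this pair is among those counted. For a further pair of this class, take the gap at B3LYP-D3(BJ)/def2-SVP as the estimate of the gap at ωB97M-V/def2-TZVP, usually to within 1.5 kcal/mol; the barriers themselves move no further in this class: 0.7 kcal/mol in the median against 0.8 kcal/mol; these numbers are on the change of level alone, not on how true either level is. With 1.7 kcal/mol, the move of this pair's gap lies beyond the 1.5 kcal/mol that eight of ten keep; and the order that is called at B3LYP-D3(BJ)/def2-SVP cannot be called at ωB97M-V/def2-TZVP.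

How often such an estimate holds was counted on some computed cases of the class; for further cases it may hold less often.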